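Take the two reactions as you would draw them on the board, `C[N+:9](=[CH2:8])[N-:6]C(=O)C(F)(F)F.COC[CH:4]=[CH2:3]>>COC[C@@H:4]1[CH2:8][N:9](C)[N:6](C(=O)C(F)(F)F)[CH2:3]1` and `C[N+:9](=[CH2:8])[N-:6]C(=O)C(F)(F)F.COC(=O)O[CH:4]=[CH2:3]>>COC(=O)O[C@@H:4]1[CH2:8][N:9](C)[N:6](C(=O)C(F)(F)F)[CH2:3]1`. What sits on the reacting atoms? The dipole is the same in both: C8 is a methylene end, N9 carries a methyl group, and N6 carries the trifluoroacetyl group. C3 is the unsubstituted end of the alkene in both. The one change sits on C4. Which bonds must form? C8-C4 forms and N6-C3 forms. The varied group stands directly on a reacting atom. In the methoxymethyl member a carbon stands between C4 and the oxygen, and in the methoxycarbonyloxy member an oxygen is bonded straight to C4.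

What could you reason from the drawings alone? The forecaster reasoned that the trifluoroacetyl group would pull density out of the dipole and leave the alkene as the donor. It expected the oxygen lone pair on C4 to conjugate with the double bond and to push density toward C3. It also expected that oxygen to stabilise any positive charge left on C4. Set one carbon away from C4, the methoxymethyl oxygen could not conjugate with the double bond, and that alkene would behave like a simple alkyl-substituted olefin. The forecaster concluded that the methoxycarbonyloxy member would have the lower barrier and guessed a size for the gap.

What follows is electronic energy at ωB97M-V/def2-TZVP on geometries from B3LYP-D3(BJ)/def2-SVP in the gas phase, with each barrier counted from the separated molecules, wherever nothing else is named. The blind forecast that the methoxycarbonyloxy member would have the lower barrier does not hold: the barrier in electronic energy above the separated molecules at ωB97M-V/def2-TZVP//B3LYP-D3(BJ)/def2-SVP in the gas phase for the methoxycarbonyloxy member, 11.5 kcal/mol, is higher than that for the methoxymethyl member, 8.8 kcal/mol. On the size of the gap, the blind forecast of 2.0 kcal/mol for the gap by which the methoxycarbonyloxy member would lie below the other, both barriers taken in electronic energy above the separated molecules at ωB97M-V/def2-TZVP//B3LYP-D3(BJ)/def2-SVP in the gas phase, came out 4.7 kcal/mol too large. How far apart do the two members stand? The barrier in electronic energy above the separated molecules at ωB97M-V/def2-TZVP//B3LYP-D3(BJ)/def2-SVP in the gas phase of the methoxycarbonyloxy member lies 2.7 kcal/mol above that of the methoxymethyl member.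

Now you look at the transition states. Charges are IAO charges and bond orders are Wiberg bond orders in the IAO basis, at B3LYP-D3(BJ)/def2-SVP. The transition state is early in both members. Start with C8-C4, the new bond at the carbon that carries the varied group, and then go on to N6-C3 at the unsubstituted end of the alkene. The two members are about the same in the share of its change in bond order that C8-C4 has made, the share of its change in bond order that N6-C3 has made, the charge on C8 and the charge on N6, all at the transition state.

What about the two alkene carbons? On C4, the charge on C4 at the transition state of the methoxycarbonyloxy member, 0.00 e, is more positive than that at the transition state of the methoxymethyl member, -0.18 e. On C3 the calculation has -0.22 e on C3 at the transition state of the methoxymethyl member beside -0.24 e on C3 at the transition state of the methoxycarbonyloxy member.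

Where does the step end? The reaction energy in electronic energy between the separate, relaxed molecules of the two sides at ωB97M-V/def2-TZVP//B3LYP-D3(BJ)/def2-SVP in the gas phase for the methoxymethyl member, -47.3 kcal/mol, and that for the methoxycarbonyloxy member, -47.6 kcal/mol, are about the same.

And what do you see for the two barriers with the method that gave the geometries? The barrier in electronic energy above the separated molecules at B3LYP-D3(BJ)/def2-SVP in the gas phase for the methoxycarbonyloxy member, 4.8 kcal/mol, is higher than that for the methoxymethyl member, 2.1 kcal/mol.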